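How high is the barrier for this step? We turn to the drawing on the board: `[Pd+:3](<-[OH:4][B-:2](O)([c:6]1ccc(cc1)F)O)(<-[P:1](c1ccccc1)(C)C)[c:5]1n(-c2c(cc(C)cc2C)C)c2nc(C(F)(F)F)c(n2c1)CN1CCC(C)CC1>>[Pd:3](<-[OH:4][B:2](O)O)(<-[P:1](C)(C)c1ccccc1)([c:5]1cn2c(CN3CCC(CC3)C)c(C(F)(F)F)nc2n1-c1c(C)cc(C)cc1C)[c:6]1ccc(cc1)F`. The step is the transmetalation of an aryl boronate to palladium. At the start we read three atoms on Pd3: P1, O4 and C5. The phosphine is dimethylphenylphosphine, bound through P1. C5 sits in a five-membered ring fused to a second five-membered ring, with a mesityl group on the ring nitrogen beside it, and the second ring carries a trifluoromethyl group and a methylpiperidinylmethyl arm. B2 holds O4, two further hydroxyl groups and the fluorophenyl ring through C6. C6 already touches Pd3 at the start, though the drawing shows no bond between the two. Pd3-C6 forms and C6-B2 breaks. All our numbers have one origin. The neural network potential OrbMol v2 provided the energies and geometries.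

The forecaster, seeing only the drawing, took the start for a zwitterion, a cationic palladium centre held by the hydroxyl oxygen O4 of a tetracoordinate aryl borate, and judged that the four-membered ring through Pd3, O4, B2 and C6 needed little reorganisation. It reasoned that C5, a strong donor opposite O4, weakened the link from Pd3 to O4 while the aryl site stayed open, that the mesityl group and the piperidine arm lay away from the reacting site, and that the phosphine opposed the incoming aryl group only mildly. It allowed that fluorine made the aryl group slightly less nucleophilic, yet held tetracoordinate boron to be activated already, and it settled on a small barrier. It called the step clearly downhill, for in the gas phase the charge separation collapsed to a neutral palladium aryl complex, a strong metal-carbon bond formed and boron regained a neutral planar geometry with three oxygens. It tempered that gain, for the boric acid stayed only weakly held through O4. It placed the saddle point early to intermediate, with the bond from Pd3 to C6 a little beyond its final length and C6-B2 stretched part of the way.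

Now we let the calculation speak. The zero is the first minimum, in gas-phase electronic energy, where nothing else is named. It returns a climb of 8.8 kcal/mol in electronic energy to the saddle point. The path was followed from one starting conformer. On the barrier in electronic energy the forecaster said 10.0 kcal/mol, which is 1.2 kcal/mol too high. Beside that figure we write a free energy barrier of 7.6 kcal/mol at 298 K (low modes after Grimme). The step ends 3.4 kcal/mol below its start in electronic energy. For the end minus the start in electronic energy the guess stood at -15.0 kcal/mol, 11.6 kcal/mol too low. The free energy of the step at 298 K comes to -5.2 kcal/mol. The profile also holds a return barrier of 12.2 kcal/mol in electronic energy. The potential imitates ωB97M-V with def2-TZVPD. We walk through the geometry next. At the transition state the four atoms on Pd3 pair off, C6 across from P1 and O4 across from C5. Before the step Pd3-C6 is 2.36 Å, at the saddle point 2.15 Å, after the step 2.04 Å. The guess of 2.21 Å for the forming bond at the transition state was 0.06 Å too long. C6-B2 is 1.66 Å before the step and 2.01 Å in the transition state. On the breaking bond at the saddle point the forecaster gave 1.87 Å, which is 0.14 Å too short. Before the step the angle Pd3-C6-B2 is 83°, at the transition state 76°. B2-O4 passes from 1.55 Å through 1.47 Å at the transition state to 1.40 Å. The sum of the three oxygen-boron-oxygen angles at B2 is 329° before the step, 343° at the transition state and 360° after the step. Before the step Pd3-O4 is 2.10 Å, at the transition state 2.13 Å. That completes our board. No further arrangement of the groups round palladium was computed.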